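`[CH2:6]=[N+:9]=[N-:7].COC[C:2](C(=O)OC)=[CH2:4]>>COC[C@:2]1(C(=O)OC)[N:7]=[N:9][CH2:6][CH2:4]1`

`[CH2:6]=[N+:9]=[N-:7].CC[C:2](C(=O)OC)=[CH2:4]>>CC[C@:2]1(C(=O)OC)[N:7]=[N:9][CH2:6][CH2:4]1`

Each of the two reactions drawn here, read from left to right, is a 1,3-dipolar cycloaddition of a diazo compound to an alkene.

Both the methoxymethyl member and the ethyl member start from diazomethane, a chain of three atoms: the methylene carbon C6 is double-bonded to N9, which bears a formal positive charge, and N9 is double-bonded to the terminal N7, which bears a formal negative charge. The partner in both reactions is a methyl ester of a substituted alkene: the ester group stands on C2, and C2 is double-bonded to the methylene carbon C4. Two bonds form in both reactions, C6-C4 and N7-C2, so the two ends of the diazo chain add across the alkene. C6-N9 drops to a single bond, and C4-C2 drops to a single bond. No atom leaves either partner. The one group that is changed stands on C2, itself an atom that gains a bond: the methoxymethyl member has a methoxymethyl group there, with an ether oxygen in its chain, and the ethyl member has an ethyl group. Each product is a neutral five-membered ring of C2, N7, N9, C6 and C4, with a double bond between N7 and N9. C2 holds the ester group and the changed group, and is drawn as a stereocentre.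

The energies in both media rest on the geometries optimised in the gas phase; for either member a barrier is the height above the separated molecules; all barriers here are electronic energies from one level, B3LYP-D3(BJ)/def2-SVP; gaps of 1.0 kcal/mol or less are left uncalled.

In the gas phase one finds a barrier of 5.1 kcal/mol for the methoxymethyl member and of 6.7 kcal/mol for the ethyl member; the methoxymethyl member's is the lower by 1.6 kcal/mol.

The methoxymethyl member's barrier stands at 5.1 kcal/mol and the ethyl member's at 6.0 kcal/mol in a conductor-like polarizable continuum model of acetonitrile; at 0.9 kcal/mol apart the two are too close to call.

Between the gas phase and the conductor-like model of acetonitrile the two barriers move by 0.0 kcal/mol (the methoxymethyl member) and -0.7 kcal/mol (the ethyl member); taken as the ethyl member's barrier less the methoxymethyl member's, the gap is +1.6 kcal/mol in the gas phase and +0.9 kcal/mol in the conductor-like model of acetonitrile, a move of 0.7 kcal/mol.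

Over 120 counted pairs, made of 137 reactions of this class, a single barrier moves by a median of 0.8 kcal/mol, the gap of a pair by a median of 0.5 kcal/mol, signs left aside; eight of ten gaps stay within 1.1 kcal/mol; among the 100 pairs with a called gap in the gas phase the order is the same in the conductor-like model of acetonitrile for 95, the other way round for none and too close to call for 5; this pair is one of those counted.

Where a further pair of the class comes in, the estimate of the gap in the conductor-like model of acetonitrile is the gap in the gas phase, to within 1.1 kcal/mol in eight cases of ten; a single barrier moves further, though by less than twice as much: 0.8 kcal/mol in the median against 0.5 kcal/mol; the 1.1 kcal/mol comes from the spread of the gaps' moves and says nothing of the error of the continuum model.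

Here the gap moves by 0.7 kcal/mol, which is within the allowance of 1.1 kcal/mol; the methoxymethyl member has the lower barrier in the gas phase; in the conductor-like model of acetonitrile the two are too close to call.

How often such an estimate holds was counted on some computed cases of the class; for further cases it may hold less often.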